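`C[C@H:9]1[O:8][CH:5]=[C:2]1c1ccncc1`

A methyl group on C9 and a pyridine ring on C2 are the substituents at the reacting atoms of `C[C@H:9]1[O:8][CH:5]=[C:2]1c1ccncc1>>C/[CH:9]=[C:2](/c1ccncc1)[CH:5]=[O:8]`. The step drawn here, read from left to right, is a four-electron ring opening of a 2H-oxete.

The reactant `C[C@H:9]1[O:8][CH:5]=[C:2]1c1ccncc1` holds a four-membered ring with one oxygen. Its ring atoms run O8, C5, C2, C9, with a double bond between C5 and C2. C9 is the one saturated ring carbon and a stereocentre as drawn, bearing the methyl group and one hydrogen. C5 bears a single hydrogen, and the pyridine ring is joined to C2 through the ring carbon opposite its nitrogen. The product `C/[CH:9]=[C:2](\[CH:5]=[O:8])c1ccncc1` is an open-chain unsaturated aldehyde. On the product side no pair of atoms is newly joined, and one bond is gone: O8-C9 breaks and the ring is open. C5-C2 drops to a single bond. C2-C9 rises to a double bond. O8-C5 rises to a double bond, and C5 is the aldehyde carbon of the product. C9 is an alkene carbon there and no stereocentre, and the new carbon-carbon double bond is drawn with the methyl group and the pyridine ring on opposite sides.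

One set of geometries, optimised at B3LYP-D3(BJ)/def2-SVP, serves both levels; the comparison is of electronic energies in the gas phase; reaction energies are differences between the reactant and the product, each at its lowest located minimum. The reaction energy of this step is -20.7 kcal/mol at B3LYP-D3(BJ)/def2-SVP, -18.4 kcal/mol at ωB97M-V/def2-TZVP; that is a shift of +2.3 kcal/mol. For this class (319 counted steps), the median shift is +4.3 kcal/mol and eight of ten fall between +2.6 kcal/mol and +5.8 kcal/mol; among those counted, this step lies under that span. For a further step of this class, the estimate of the reaction energy at ωB97M-V/def2-TZVP is the value at B3LYP-D3(BJ)/def2-SVP plus 4.3 kcal/mol, give or take 1.7 kcal/mol, that span's farthest reach from its median; it is the shift's spread that the margin measures: how near either level comes to the true value is another matter. Applied to this step, the rule turns -20.7 kcal/mol into -16.4 kcal/mol (plus 4.3 kcal/mol); at ωB97M-V/def2-TZVP the calculation gives -18.4 kcal/mol; the difference, 2.0 kcal/mol, is outside the margin.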